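What sits at the reacting atoms? In propyne, `C[C:6]#[CH:3]`, C6 carries a methyl group, C3 carries one hydrogen, and a triple bond joins the two carbons. In the sulfenic acid, `Clc1cccc([S:9][OH:7])c1`, S9 carries a benzene ring with a chlorine meta to the sulfur, and O7, bonded to S9, carries H7. The other side holds one molecule, `C[C:6](=[CH2:3])[S@:9](c1cccc(Cl)c1)=[O:7]`.

The step drawn here, read from left to right, is a syn addition of a sulfenic acid to an alkyne over five centres, giving the vinyl sulfoxide.

Which bonds are new on the product side? C3-H7 forms at the end of the alkyne that bears a hydrogen, and C6-S9 forms at the carbon that bears the methyl group.

Which bonds are gone? O7-H7 breaks, and H7 passes from O7 to C3. C3-C6, a triple bond in propyne, is drawn as a double bond in the product.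

What does each reacting atom carry in the product? C3 is a methylene end with two hydrogens, the former H7 among them. C6 has no hydrogen: it carries the methyl group and S9, and it is double-bonded to C3. S9 carries the chlorinated ring, C6 and O7, and the sulfur-oxygen bond, single in the acid, is drawn double. O7 has no hydrogen. S9 is drawn with a defined configuration.

A reaction energy is the difference between the separate, relaxed molecules of the two sides; the geometries come from B3LYP-D3(BJ)/def2-SVP and stay the same at both levels; the energies are electronic, in the gas phase.

This step's reaction energy reads -16.8 kcal/mol at B3LYP/def2-SVP and -24.3 kcal/mol at B3LYP-D3(BJ)/def2-SVP; that is a shift of -7.5 kcal/mol.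

In this class, with 289 steps counted, shifts run from -9.7 kcal/mol to -5.6 kcal/mol in eight cases of ten, with a median of -7.2 kcal/mol; among those counted, this step lies inside that span.

Given a further step of the class, the class's rule gives that step's reaction energy at B3LYP-D3(BJ)/def2-SVP as the one at B3LYP/def2-SVP less 7.2 kcal/mol, usually to within 2.5 kcal/mol, that span's farthest reach from its median; what the margin covers is the shift's spread among the counted steps, not the error of either level.

For this step the rule yields -16.8 kcal/mol less 7.2 kcal/mol, that is -24.0 kcal/mol; the value computed at B3LYP-D3(BJ)/def2-SVP is -24.3 kcal/mol; the difference, 0.3 kcal/mol, is inside the margin.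

How often such an estimate holds was counted on some computed cases of the class; for further cases it may hold less often.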